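I start at the reactant end, with every bond still as drawn. The molecule is `CN1C[C:6](=O)[CH:2]2[NH:4][CH:5]12`. I read it atom by atom. A three-membered ring holds C2, N4 and C5. That small ring shares the C5-C2 edge with a five-membered ring. In the five-membered ring, C2 is joined to the carbonyl carbon C6. C5 is joined to the ring nitrogen that carries the methyl group. N4 carries one hydrogen.

Now the product, `CN1C[C:6](=O)[NH:4][CH:2]=[CH:5]1`. Here I count a single ring of six atoms. N4 stands between C6 and C2. I compare the two drawings bond by bond. N4-C6 forms. C6-C2 breaks. N4-C5 breaks. C5-C2 rises to a double bond. N4 keeps its bond to C2 and its hydrogen throughout. The atoms that react are C2, N4, C5 and C6, and at the transition state they make a ring of four.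

I write down what is open. Do the three sigma bonds change in one go or in some sequence? Where on the path does the transition state lie? How high is it?

I need conventions. On the bonds, by bond order is meant the Wiberg bond order in the IAO basis, by charge the IAO charge. On the energies, what follows is electronic energy at B3LYP-D3(BJ)/def2-SVP in the gas phase wherever nothing else is named, with each barrier counted from the minimum at the reactant end of the path.

I take the sequence question now. N4 has to leave C5 and it has to reach C6. For this pair the calculation gives a clear statement: along the path N4-C6 lags behind N4-C5. The same question goes to the other breaking bond, and the calculation says that along the path C6-C2 lags behind N4-C5. I also ask whether the path has any break in it. By the calculation, the path has a single stage.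

Now I walk the path. I look at the three-membered ring and at the gap between N4 and the carbonyl carbon. The calculation finds that 1% into the stretch of the path in which the bonds change, the electronic energy at B3LYP-D3(BJ)/def2-SVP in the gas phase stands at 10.8 kcal/mol above the minimum at the reactant end of the path; N4-C6 is 2.32 Å long (bond order 0.04), C6-C2 is 1.51 Å long (0.95), N4-C5 is 1.66 Å long (0.84).

Next, the top. Where is it? According to the calculation, the transition state comes at 43% of the stretch of the path in which the bonds change. How far along are the bonds there, taken as a whole? The calculation says that judged by how far the bond changes have come, the transition state is central.

I move on past the top. What I want to see now is the link from C6 to C2, and whether N4 has settled on the carbonyl carbon. On that side the calculation finds that 75% into the stretch of the path in which the bonds change, the electronic energy at B3LYP-D3(BJ)/def2-SVP in the gas phase stands at 1.3 kcal/mol above the minimum at the reactant end of the path; N4-C6 is 1.43 Å long (bond order 0.97), C6-C2 is 1.96 Å long (0.18), N4-C5 is 2.41 Å long (0.06).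

The height question is still open. For the climb, the calculation along this path gives a barrier of 43.7 kcal/mol in electronic energy above the minimum at the reactant end of the path at B3LYP-D3(BJ)/def2-SVP in the gas phase. A second calculation on the same geometries gives a barrier of 44.5 kcal/mol in electronic energy above the minimum at the reactant end of the path at ωB97M-V/def2-TZVP//B3LYP-D3(BJ)/def2-SVP in the gas phase.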